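Start with what sits on the reacting atoms of the nitrone `COC(=O)C[N+:6](=[CH2:2])[O-:8]`. C2 is a bare methylene end with two hydrogens on it. N6 carries the formal plus charge and an arm of one methylene leading to a methyl ester, and O8 carries the formal minus charge. The alkyne `Fc1cc(F)cc([C:9]#[CH:3])c1` has one hydrogen on C3, while C9 carries a difluorophenyl ring with both fluorines meta to the alkyne.

The practical question for this pair is which alkyne carbon ends up on O8 and which on C2. Either way a ring of five atoms closes, the triple bond of the alkyne becomes a double bond, and C2-N6 drops to a single bond. On the substituted carbon at oxygen path, `COC(=O)C[N+:6](=[CH2:2])[O-:8].Fc1cc(F)cc([C:9]#[CH:3])c1>>COC(=O)C[N:6]1[CH2:2][CH:3]=[C:9](c2cc(F)cc(F)c2)[O:8]1`, C2-C3 forms and O8-C9 forms. The aryl ring then stands on the ring carbon bonded to oxygen. On the substituted carbon at carbon path, `COC(=O)C[N+:6](=[CH2:2])[O-:8].Fc1cc(F)cc([C:9]#[CH:3])c1>>COC(=O)C[N:6]1[CH2:2][C:9](c2cc(F)cc(F)c2)=[CH:3][O:8]1`, C2-C9 forms and O8-C3 forms. Here the aryl ring stands on the ring carbon bonded to the old methylene, and the hydrogen-bearing carbon is the one bonded to oxygen.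

What would one expect from the structures alone? The forecaster reasoned that the two new bonds would not form in step. It reasoned that O8 would be the nucleophilic end of the nitrone and C2 the electrophilic end. The forecaster thought that C3 would carry the larger orbital coefficient of the alkyne. The forecaster argued that pairing C3 with C2 should suit that coefficient. It reasoned that positive or radical character developing at C9 would then spread into the aryl ring. The rival arrangement should be less favourable, since a terminal methine would have to carry the developing charge. The forecaster judged that the fluorines would narrow the preference somewhat and would leave its direction in place. The forecaster expected that the substituted carbon at oxygen path would have the lower barrier, and it guessed a size for the gap as well.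

What follows is electronic energy at ωB97M-V/def2-TZVP on geometries from B3LYP-D3(BJ)/def2-SVP in the gas phase, with each barrier counted from the separated molecules, wherever nothing else is named. The blind forecast that the substituted carbon at oxygen path would have the lower barrier holds: the barrier in electronic energy above the separated molecules at ωB97M-V/def2-TZVP//B3LYP-D3(BJ)/def2-SVP in the gas phase on the substituted carbon at oxygen path, 8.9 kcal/mol, is lower than that on the substituted carbon at carbon path, 10.0 kcal/mol. As for the size of the gap, the blind forecast of 2.0 kcal/mol for the gap by which the substituted carbon at oxygen path would lie below the other, both barriers taken in electronic energy above the separated molecules at ωB97M-V/def2-TZVP//B3LYP-D3(BJ)/def2-SVP in the gas phase, came out 0.9 kcal/mol too large, which counts as a hit.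

Set side by side, the barrier in electronic energy above the separated molecules at ωB97M-V/def2-TZVP//B3LYP-D3(BJ)/def2-SVP in the gas phase of the substituted carbon at oxygen path lies 1.1 kcal/mol below that of the substituted carbon at carbon path. The substituted carbon at oxygen path is favoured over the substituted carbon at carbon path, of the paths computed.

Now to the saddle points themselves, and what a chemist can learn from the bonds being made there. For this part, bond orders are Wiberg bond orders in the IAO basis and charges are IAO charges, at B3LYP-D3(BJ)/def2-SVP. The transition state is early in both paths. The two new bonds of the oxygen-bound aryl carbon route come up for inspection next. C2-C3 stands at 34% of its change in bond order at the transition state of the substituted carbon at oxygen path, and O8-C9 stands at 23% of its change in bond order. Turning to the rival route, C2-C9 stands at 30% of its change in bond order at the transition state of the substituted carbon at carbon path, and O8-C3 stands at 31% of its change in bond order. For that pair, at the transition state of the substituted carbon at carbon path, O8-C3 and C2-C9 are about equally far along.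

The charges on the ring atoms can be compared atom by atom. At the methylene end, the charge on C2 at the transition state of the substituted carbon at carbon path, -0.19 e, and that at the transition state of the substituted carbon at oxygen path, -0.19 e, are about the same. At the nitrone oxygen, the charge on O8 at the transition state of the substituted carbon at oxygen path, -0.44 e, is more negative than that at the transition state of the substituted carbon at carbon path, -0.41 e. At the two alkyne carbons the calculation has C3 with a charge of -0.24 e at the transition state of the substituted carbon at oxygen path and C9 with a charge of 0.00 e, against C3 with a charge of -0.13 e at the transition state of the substituted carbon at carbon path and C9 with a charge of -0.10 e.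

Past the saddle points lie the two ring products, `COC(=O)CN1CC=C(c2cc(F)cc(F)c2)O1` and `COC(=O)CN1CC(c2cc(F)cc(F)c2)=CO1`. The reaction energy in electronic energy between the separate, relaxed molecules of the two sides at ωB97M-V/def2-TZVP//B3LYP-D3(BJ)/def2-SVP in the gas phase on the substituted carbon at carbon path, -53.8 kcal/mol, is higher than that on the substituted carbon at oxygen path, -56.2 kcal/mol.

One further pair of barriers comes from the method that supplied the geometries: the barrier in electronic energy above the separated molecules at B3LYP-D3(BJ)/def2-SVP in the gas phase on the substituted carbon at oxygen path, 2.6 kcal/mol, is lower than that on the substituted carbon at carbon path, 4.1 kcal/mol.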